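`[H]/N=[C:3](\[C-:5]=[NH2+:1])[C:4](N)=O`

C4-C5 has to be made and C4-C3 has to be broken in `[H]/N=[C:3](\[C-:5]=[NH2+:1])[C:4](N)=O>>N=[C:3]=[C:5]([C:4](N)=O)[NH2:1]`. The class of this step gathers steps that start from one molecule, drawn from a public data set and recomputed at one level, in each of which, as here, a carbon-carbon bond forms, a carbon-carbon bond breaks, a carbon-carbon single bond becomes a double bond and a carbon-nitrogen double bond becomes a single bond. Membership goes by the changing bonds and by which of them share an atom, not by what else the molecule bears; the largest member has 9 non-hydrogen atoms.

Note to self on the reactant: it is a neutral open chain of three carbons, C5, C3 and C4, with C3 in the middle, and none of the three bears a hydrogen. C3 carries a double bond to an imine nitrogen, and that nitrogen bears one hydrogen. C4 is the carbon of a primary amide group, with its oxygen and its amino nitrogen, and in the reactant its link to the chain is C3. C5 is the other chain end. It is drawn with a formal negative charge and has a double bond to N1, which is drawn with a formal positive charge and two hydrogens; the two charges cancel. Two order changes go with the bonds named above: C5-N1 drops to a single bond and C5-C3 rises to a double bond. At the saddle point C3, C4 and C5 form a three-membered ring, with N1 outside it. The product is a ketenimine with no formal charges: C3 now has a double bond to each of its two neighbours, the imine nitrogen and C5, and C5 now bears the amide group and N1 as an amino nitrogen.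

Measured from the minimum at the reactant end of the path, the two barriers share one level, B3LYP-D3(BJ)/def2-SVP, which also gave geometries and harmonic frequencies; the gas counts as ideal, 1 atm, 298.15 K; in this class one molecule passes through the saddle point. Three terms lead from the electronic barrier to the free energy of activation: zero-point energy, thermal enthalpy, and minus the temperature times the entropy, each as a change. In electronic energy the barrier is 31.5 kcal/mol, in free energy 29.4 kcal/mol: this step's correction comes to -2.1 kcal/mol. 114 steps of the class are counted: their median correction is -1.3 kcal/mol, and four of five run from -2.2 kcal/mol to -0.5 kcal/mol; this step's correction lies inside that range. Taking 1.3 kcal/mol off the electronic barrier of each of these steps gave the one in free energy to within 0.9 kcal/mol in at least four cases in five: the margin to keep. What the median correction gives here, 30.2 kcal/mol, misses the computed 29.4 kcal/mol by 0.8 kcal/mol: inside the margin.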